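Start with the drawing, the way you would at the bench before planning anything. The azide is `C=C[N:7]=[N+:9]=[N-:8]`, a vinyl azide, and it is the same in both reactions. The vinyl group stands on N7, and N8 is the terminal nitrogen. The acetoxymethyl member is drawn as `C=C[N:7]=[N+:9]=[N-:8].CC(=O)OCC[C:3]#[CH:1]>>C=C[n:7]1[n:9][n:8][c:3](CCOC(C)=O)[cH:1]1`. The trifluoromethoxy member uses the alkyne `[CH:1]#[C:3]COC(F)(F)F` and ends as `C=C[n:7]1[cH:1][c:3](COC(F)(F)F)[n:8][n:9]1`. Two bonds form, N7-C1 and N8-C3. Each product is a triazole, a five-membered ring.

Both alkynes are terminal, with a hydrogen on C1 and the chain on C3. The atom attached to C3 is a methylene in both reactions, and the change begins one atom beyond it. In the acetoxymethyl member a second methylene comes next, and then the ester oxygen. In the trifluoromethoxy member the oxygen comes straight after the first methylene, and it carries the trifluoromethyl group.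

From the structures one would expect the ester oxygen, two saturated carbons away from C3, to pull only weakly on the triple bond. The forecaster judged the trifluoromethoxy chain to be strongly electron-poor, with its oxygen on the carbon attached to C3. It reasoned that this would lower the empty orbital of the alkyne and make the alkyne a better acceptor for the filled orbital of the azide. The forecaster expected the trifluoromethoxy member to have the lower barrier, and it guessed a figure for the gap.

Unless something else is named, an energy here is an electronic energy at ωB97M-V/def2-TZVP on geometries from B3LYP-D3(BJ)/def2-SVP in the gas phase and a barrier is counted from the separated molecules. The blind forecast that the trifluoromethoxy member would have the lower barrier holds: the barrier in electronic energy above the separated molecules at ωB97M-V/def2-TZVP//B3LYP-D3(BJ)/def2-SVP in the gas phase for the trifluoromethoxy member, 18.4 kcal/mol, is lower than that for the acetoxymethyl member, 20.6 kcal/mol. The blind forecast of 1.2 kcal/mol for the gap by which the trifluoromethoxy member would lie below the other, both barriers taken in electronic energy above the separated molecules at ωB97M-V/def2-TZVP//B3LYP-D3(BJ)/def2-SVP in the gas phase, came out 1.0 kcal/mol too small, which counts as a hit. Put as one step across the pair, the barrier in electronic energy above the separated molecules at ωB97M-V/def2-TZVP//B3LYP-D3(BJ)/def2-SVP in the gas phase of the acetoxymethyl member lies 2.2 kcal/mol above that of the trifluoromethoxy member.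

Now the transition states. The chain hangs on C3. The bond to look at next is N8-C3, the one that closes at that atom. N8-C3 at the transition state of the acetoxymethyl member, 2.16 Å, is shorter than that bond at the transition state of the trifluoromethoxy member, 2.20 Å. The other new bond, N7-C1, closes at the end of the alkyne that carries the hydrogen. Within the acetoxymethyl member, N7-C1 at the transition state of the acetoxymethyl member, 2.19 Å, and N8-C3, 2.16 Å, are about the same. The other member gives the same kind of reading: N7-C1 at the transition state of the trifluoromethoxy member, 2.18 Å, and N8-C3, 2.20 Å, are about the same.

Distances are one measure, and bond orders are the next. By bond order is meant the Wiberg bond order in the IAO basis, at B3LYP-D3(BJ)/def2-SVP. The two members are about the same in the N7-C1 distance, the mean share of their change in bond order that the two forming bonds have made and the synchronicity, all at the transition state. Bond by bond, N8-C3 and N7-C1 are about equally far along at the transition state of the acetoxymethyl member, and N7-C1 and N8-C3 are about equally far along at the transition state of the trifluoromethoxy member. As for the place of the saddle point on the path, the transition state is early in both members.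

At the end of the step, with the triazole made, the reaction energy in electronic energy between the separate, relaxed molecules of the two sides at ωB97M-V/def2-TZVP//B3LYP-D3(BJ)/def2-SVP in the gas phase for the acetoxymethyl member, -72.9 kcal/mol, is higher than that for the trifluoromethoxy member, -74.7 kcal/mol. For a last comparison of the barriers, the barrier in electronic energy above the separated molecules at B3LYP-D3(BJ)/def2-SVP in the gas phase for the trifluoromethoxy member, 12.2 kcal/mol, is lower than that for the acetoxymethyl member, 14.2 kcal/mol.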